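On seeing the two structures, the forecaster thought of a four-centre exchange. Partner A is `[O:6]=[CH:8]O`, which bears O6 and C8, and partner B is `C=[CH:2][N:9]=C`, which bears C2 and N9. C2-N9 breaks, while C8-N9 and O6-C2 form, and C8-O6 drops to a single bond. The reacting atoms C8, O6, C2 and N9 make up a ring of four atoms at the transition state.

What should such a ring cost? The forecaster reasoned that orbital overlap in this cycle would be poor. It saw nothing in the structures that would ease this. The lone pair on N9 was expected to be only moderately nucleophilic toward C8, since N9 carries a double bond to its outer carbon. The forecaster thought that the vinyl group on C2 would conjugate with N9 and make C2-N9 shorter, stronger and costlier to stretch. The hydroxyl on C8 should offer only mild help to the attack at that carbon. The forecaster concluded that an exchange between closed-shell molecules with weak donor help and no charge stabilisation should pay for all of this in its barrier.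

Where should the transition state lie? The forecaster judged the driving force to be small, so it expected a central transition state. C2-N9 was expected to be clearly stretched from its conjugated length. C8-N9 should be a little longer still, since nitrogen would be approaching a trigonal carbon that was only partly pyramidalised.

How far apart do the atoms stand at the saddle point? For the new bond to nitrogen, the optimised structure has C8-N9 at 1.50 Å at the transition state. The forecast of 2.05 Å for C8-N9 was 0.55 Å too long. At the other bond to nitrogen, the path starts with C2-N9 at 1.40 Å at the reactant end of the path, and the saddle point holds C2-N9 at 1.68 Å at the transition state. The forecast of 1.95 Å for C2-N9 was 0.27 Å too long. The new bond to oxygen shows O6-C2 at 1.71 Å and then O6-C2 at 1.36 Å at the product end of the path.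

Which point of the path is this? Charges are IAO charges and bond orders are Wiberg bond orders in the IAO basis, at B3LYP-D3(BJ)/def2-SVP. C8-N9 stands at 86% of its change in bond order at the transition state. Next, O6-C2 stands at 54% of its change in bond order, and C2-N9 stands at 43% of its change in bond order. On average the three forming and breaking bonds stand at 61% of their change in bond order. The blind forecast that the transition state would be central does not hold: this is a late transition state.

In what sequence do the bonds move? At the transition state, C8-N9 is further along than C2-N9, and along the path C8-N9 changes before O6-C2. Over the whole path, along the path the bonds change in one stage. The carbonyl bond stands at this point as C8-O6 with a bond order of 1.06 at the transition state.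

Does charge pass between the molecules? Partner B has given up 0.18 e of charge at the transition state, and partner A has taken up 0.18 e of charge at the transition state. The oxygen of the ring goes from -0.43 e on O6 at the reactant end of the path to -0.50 e on O6 at the transition state.

What does the step cost in energy? The level is ωB97M-V/def2-TZVP//B3LYP-D3(BJ)/def2-SVP in the gas phase and the energies are given in electronic energy, unless something else is named; a barrier is counted from the complex of the two partners. Starting from the separated molecules, the 36.8 kcal/mol of electronic energy to distort partner A, the 50.1 kcal/mol of electronic energy to distort partner B and the electronic interaction energy of -27.3 kcal/mol between them add up to the barrier of 59.6 kcal/mol in electronic energy above the separated molecules at B3LYP-D3(BJ)/def2-SVP in the gas phase. Of the two distortions, the electronic distortion energy of partner A at B3LYP-D3(BJ)/def2-SVP in the gas phase, 36.8 kcal/mol, is smaller than that of partner B, 50.1 kcal/mol. Between its two ends the step carries a reaction energy of 7.7 kcal/mol in electronic energy between the minima at the two ends of the path at ωB97M-V/def2-TZVP//B3LYP-D3(BJ)/def2-SVP in the gas phase. The climb itself comes to a 61.1 kcal/mol barrier in electronic energy above the complex of the two partners at ωB97M-V/def2-TZVP//B3LYP-D3(BJ)/def2-SVP in the gas phase. The blind forecast of 57.0 kcal/mol for the barrier in electronic energy above the complex of the two partners at ωB97M-V/def2-TZVP//B3LYP-D3(BJ)/def2-SVP in the gas phase was 4.1 kcal/mol too low.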